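`[BH3-:1][NH3+:6].Cc1ccc([N:5]=[CH2:3])cc1`

Read the drawing first: the aryl ring sits directly on N5, the imine nitrogen, and C3 at the other end of the imine is a bare methylene carbon. Here is the 4-methylphenyl member as drawn: `[BH3-:1][NH3+:6].Cc1ccc([N:5]=[CH2:3])cc1>>[BH2:1][NH2:6].Cc1ccc([NH:5][CH3:3])cc1`. The partner `[BH3-:1][NH3+:6]` carries H1 on B1 and H6 on N6. H6-N5 and H1-C3 form, H6-N6 and B1-H1 break, and C3-N5 drops to a single bond. The one change is the ring on N5: `C=Nc1ccc(C)cc1` has a methyl group para to the nitrogen, and `C=Nc1cc(F)cc(F)c1` has two fluorines meta to it. Both groups stand out on the ring, away from the reacting atoms, while the ring itself stands on one of them.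

The forecaster pictured the hydrogen from boron reaching C3 ahead of the hydrogen from nitrogen reaching N5. It reasoned that negative charge would then build on N5. It reasoned that the two meta fluorines should take up that charge by induction and lower the barrier. The forecaster thought the para methyl would push slightly the other way. The forecaster judged that a ring between these groups and the nitrogen would limit the gap. The forecaster expected the 3,5-difluorophenyl member to have the lower barrier.

What follows is electronic energy at ωB97M-V/def2-TZVP on geometries from B3LYP-D3(BJ)/def2-SVP in the gas phase wherever nothing else is named, with each barrier counted from the separated molecules. On the direction of the effect, the blind forecast that the 3,5-difluorophenyl member would have the lower barrier holds: the barrier in electronic energy above the separated molecules at ωB97M-V/def2-TZVP//B3LYP-D3(BJ)/def2-SVP in the gas phase for the 4-methylphenyl member, 8.6 kcal/mol, is higher than that for the 3,5-difluorophenyl member, 7.2 kcal/mol. The blind forecast of 2.5 kcal/mol for the gap by which the 3,5-difluorophenyl member would lie below the other, both barriers taken in electronic energy above the separated molecules at ωB97M-V/def2-TZVP//B3LYP-D3(BJ)/def2-SVP in the gas phase, came out 1.1 kcal/mol too large, which counts as a hit. From one ring to the other, the barrier in electronic energy above the separated molecules at ωB97M-V/def2-TZVP//B3LYP-D3(BJ)/def2-SVP in the gas phase of the 4-methylphenyl member lies 1.4 kcal/mol above that of the 3,5-difluorophenyl member.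

Now the transition states. The aryl ring stands on N5. The bond to look at next is H6-N5. Bond orders are Wiberg bond orders in the IAO basis and charges are IAO charges, at B3LYP-D3(BJ)/def2-SVP. H6-N5 at the transition state of the 4-methylphenyl member, 1.43 Å, is shorter than that bond at the transition state of the 3,5-difluorophenyl member, 1.49 Å. On the N6 side of that hydrogen, the 4-methylphenyl member shows an H6-N6 distance of 1.18 Å at the transition state of the 4-methylphenyl member, and the 3,5-difluorophenyl member shows an H6-N6 distance of 1.15 Å at the transition state of the 3,5-difluorophenyl member. Within each member, the two bonds to H6 compare like this: at the transition state of the 4-methylphenyl member, H6-N6 and H6-N5 are about equally far along, and H6-N6 and H6-N5 are about equally far along at the transition state of the 3,5-difluorophenyl member.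

Then comes H1, on its way from B1 to C3. For that hydrogen and for the charges on the reacting atoms, the two members are about the same in the H1-C3 distance, the B1-H1 distance, the charge on H6, the charge on N6, the charge on B1, the charge on H1, the charge on C3 and the charge on N5, all at the transition state. At the transition state of the 4-methylphenyl member, B1-H1 and H1-C3 are about equally far along, and at the transition state of the 3,5-difluorophenyl member, B1-H1 and H1-C3 are about equally far along. Setting the two hydrogens against each other, at the transition state of the 4-methylphenyl member, H6-N5 is less advanced than H1-C3, and H1-C3 is further along than H6-N5 at the transition state of the 3,5-difluorophenyl member.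

As for the place of the saddle point on the path, the transition state is early in both members. At the far end of the step, the reaction energy in electronic energy between the separate, relaxed molecules of the two sides at ωB97M-V/def2-TZVP//B3LYP-D3(BJ)/def2-SVP in the gas phase for the 3,5-difluorophenyl member, -36.4 kcal/mol, is lower than that for the 4-methylphenyl member, -34.2 kcal/mol. A last look at the barriers: the barrier in electronic energy above the separated molecules at B3LYP-D3(BJ)/def2-SVP in the gas phase for the 3,5-difluorophenyl member, -0.5 kcal/mol, is lower than that for the 4-methylphenyl member, 0.8 kcal/mol.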